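Which bonds does the step `N/[C:5](C[C:9](=O)[OH:6])=[CH:7]\O>>N[C@:5]1([CH:7](O)[OH:6])C[C:9]1=O` have to make and break, and how far apart do two kinds of calculation put its barrier?

Here C9-C5 and C7-O6 have to be made, C9-O6 has to be broken, and C5-C7 drops to a single bond. The steps classed with this one are steps that start from one molecule, taken from a public data set and computed anew; they share one pattern of bonds with it: a carbon-carbon bond forms, a carbon-oxygen bond forms, a carbon-oxygen bond breaks and a carbon-carbon double bond becomes a single bond. In the steps of one class the same bonds change and the same ones share an atom; the members have at most 10 non-hydrogen atoms.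

Start with the reactant, `N/[C:5](=[CH:7]\O)C[C:9](=O)[OH:6]`, an open chain of four carbons. C7 stands at one end of the chain, where it bears a hydroxyl group and one hydrogen, and a double bond joins it to C5. C5 carries an amino group and a methylene group, and that methylene group links it to C9, the carbon of a carboxylic acid. O6 is the hydroxyl oxygen of that acid, and C9 also bears a carbonyl oxygen. At the saddle point the reacting atoms C5, C7, O6 and C9 form a ring of four atoms. The product, `N[C@:5]1([CH:7](O)[OH:6])C[C:9]1=O`, has a new ring of three carbons, made up of C5, C9 and the methylene carbon. In it C9 is a ketone carbon, C5 bears the amino group and C7, and C7 bears two hydroxyl groups, one of them through O6.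

On geometries from B3LYP-D3(BJ)/def2-SVP throughout: electronic energies in the gas phase, with barriers from the minimum at the reactant end of the path. This step's barrier is 88.6 kcal/mol at M06-2X/def2-TZVP and 86.6 kcal/mol at ωB97M-V/def2-TZVP: it moves by -2.0 kcal/mol. The 125 steps of its class computed alike show -2.7 kcal/mol in the median for that change, eight of ten between -3.8 kcal/mol and -1.8 kcal/mol: this step lies inside that span. For a next step computed alike expect the barrier at ωB97M-V/def2-TZVP within 1.1 kcal/mol of its barrier at M06-2X/def2-TZVP plus the class's median: eight of ten or more of the counted steps lay inside. Taken as it is, this step's barrier at M06-2X/def2-TZVP misses the one at ωB97M-V/def2-TZVP by 2.0 kcal/mol; with the median added the sum reads 85.9 kcal/mol and misses by 0.7 kcal/mol: within the allowance. This step belongs to the 125 steps counted.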